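`Br[C:9]([CH:1]=[CH2:7])=[CH2:2].C1CC1[CH:4]=[O:5]>>Br[C:9]1=[CH:1][CH2:7][C@@H:4](C2CC2)[O:5][CH2:2]1`

`Br[C:9]([CH:1]=[CH2:7])=[CH2:2].C[CH:4]=[O:5]>>C[C@H:4]1[CH2:7][CH:1]=[C:9](Br)[CH2:2][O:5]1`

Read from left to right, both reactions drawn here are of one class: each is a hetero-Diels-Alder reaction of a diene with a heterodienophile.

The cyclopropyl member and the methyl member start from one diene, a chain of four carbons with a bromine atom on C9: C2 and C9 are joined by a double bond, C1 and C7 by another, and C9 and C1 by a single bond. The partner in each reaction is an aldehyde, with a carbonyl group made up of C4 and O5 and one hydrogen on C4. In both reactions two bonds form in the same step: C7-C4 and C2-O5. No bond breaks outright. C1-C9 rises to a double bond. C7-C1 drops to a single bond, C9-C2 drops to a single bond, and C4-O5 drops to a single bond. The one group that is changed stands on C4: a cyclopropyl group in the cyclopropyl member, where the aldehyde is cyclopropanecarbaldehyde, and a methyl group in the methyl member, where the aldehyde is acetaldehyde. C4 is an atom that gains a bond, and the group sits directly on it. Each product is a dihydropyran, a six-membered ring of C9, C1, C7, C4, O5 and C2, with its one double bond between C1 and C9 and a stereocentre at C4.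

The numbers compared are electronic energies in the gas phase; no lower barrier is named where the two lie within 1.0 kcal/mol; the zero of both barriers is the separated molecules; both levels are asked on one set of geometries, optimised at B3LYP-D3(BJ)/def2-SVP. At M06-2X/def2-TZVP, the cyclopropyl member has a barrier of 30.9 kcal/mol and the methyl member one of 28.5 kcal/mol; between the two lies a gap of 2.4 kcal/mol, the methyl member being the lower. The cyclopropyl member comes to a barrier of 30.8 kcal/mol at ωB97M-V/def2-TZVP, the methyl member to one of 28.8 kcal/mol; between the two lies a gap of 2.0 kcal/mol, the methyl member being the lower. The change from M06-2X/def2-TZVP to ωB97M-V/def2-TZVP moves the cyclopropyl member's barrier by -0.1 kcal/mol and the methyl member's by +0.3 kcal/mol: the gap (the methyl member's barrier less the cyclopropyl member's) goes from -2.4 kcal/mol to -2.0 kcal/mol and so moves by 0.4 kcal/mol. Across 527 counted pairs of 530 reactions in this class, a single barrier moves by a median of 0.5 kcal/mol, the gap of a pair by a median of 0.2 kcal/mol, signs left aside; eight of ten gaps keep within 0.4 kcal/mol; where the gap is called at M06-2X/def2-TZVP, in 379 pairs, the order holds at ωB97M-V/def2-TZVP in 361, turns in none and is too close to call in 18; this pair is one of those counted. With a further pair of the class in view, the gap at ωB97M-V/def2-TZVP is usually found within 0.4 kcal/mol of the gap at M06-2X/def2-TZVP; a barrier by itself moves by 0.5 kcal/mol in the median, at least twice as far as a gap (0.2 kcal/mol); these numbers leave aside how near either level comes to the truth. For this pair the gap's move is 0.4 kcal/mol: within the 0.4 kcal/mol of eight in ten; and the order stands: the lower barrier is the methyl member's at M06-2X/def2-TZVP and at ωB97M-V/def2-TZVP.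

How often such an estimate holds was counted on some computed cases of the class; for further cases it may hold less often.

The members are compared by their exo transition states, and the endo ones are left out.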